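Notes on this one, starting at the nitrogen. In `Cc1cc(C2CC2)c[n:1]c1`, N1 is a bare ring nitrogen: nothing is attached to it beyond its two ring neighbours, and each of those carries a hydrogen. The methyl group and the cyclopropyl group stand one ring position beyond those neighbours, one on each side. The partner, `[CH2:2]1[O:7][O:9]1`, is a three-membered ring of C2, O7 and O9, with C2 a methylene end bonded to both oxygens. Written out, the step is `Cc1cc(C2CC2)c[n:1]c1.[CH2:2]1[O:7][O:9]1>>Cc1cc(C2CC2)c[n+:1]([O-:7])c1.[CH2:2]=[O:9]`.

The step drawn here, read from left to right, is an oxidation of a pyridine at nitrogen to its N-oxide by a dioxirane.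

Bookkeeping from the drawing: N1-O7 forms, O7-O9 breaks and O7-C2 breaks, which makes one new bond and two lost. O7 ends on N1 in `Cc1cc(C2CC2)c[n+:1]([O-:7])c1`, where N1 has a formal positive charge and O7 a formal negative charge. O9 stays with C2, and O9-C2 rises to a double bond in `C=O`.

Open questions for later me: how high is the barrier of this step? What energy separates the two sides? How far do those numbers differ from level to level?

The saddle point and the minima on both sides were optimised at B3LYP-D3(BJ)/def2-SVP, and every other level here is a single point on those structures. The setting, unless another is named: electronic energy, B3LYP-D3(BJ)/def2-SVP, the gas phase, with a barrier measured from the separated molecules.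

Start with the level of the structures themselves. The calculation gives a barrier of 8.3 kcal/mol above the separated molecules, in electronic energy at B3LYP-D3(BJ)/def2-SVP in the gas phase. For the change from one side to the other, it has a -34.9 kcal/mol reaction energy between the separate, relaxed molecules of the two sides, in electronic energy at B3LYP-D3(BJ)/def2-SVP in the gas phase.

Now the single points, with M06-2X/6-311+G(d,p) to begin with. The same saddle point comes out with a barrier of 19.6 kcal/mol above the separated molecules, in electronic energy at M06-2X/6-311+G(d,p)//B3LYP-D3(BJ)/def2-SVP in the gas phase. In electronic energy in the gas phase, the change from B3LYP-D3(BJ)/def2-SVP to M06-2X/6-311+G(d,p)//B3LYP-D3(BJ)/def2-SVP raises the barrier, counted from the separated molecules, by 11.3 kcal/mol. For the two sides, this level has a -29.4 kcal/mol reaction energy between the separate, relaxed molecules of the two sides, in electronic energy at M06-2X/6-311+G(d,p)//B3LYP-D3(BJ)/def2-SVP in the gas phase.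

Same questions for PBE0-D3(BJ)/def2-SVP. Here the saddle point carries a barrier of 12.1 kcal/mol above the separated molecules, in electronic energy at PBE0-D3(BJ)/def2-SVP//B3LYP-D3(BJ)/def2-SVP in the gas phase. In electronic energy in the gas phase, the change from B3LYP-D3(BJ)/def2-SVP to PBE0-D3(BJ)/def2-SVP//B3LYP-D3(BJ)/def2-SVP raises the barrier, counted from the separated molecules, by 3.8 kcal/mol. Between the two sides stands a -33.4 kcal/mol reaction energy between the separate, relaxed molecules of the two sides, in electronic energy at PBE0-D3(BJ)/def2-SVP//B3LYP-D3(BJ)/def2-SVP in the gas phase.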